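Let us put the step on the board: `C[N+:8](=[CH2:4])[N-:7]C(=O)C(F)(F)F.Fc1ccccc1[C:6]#[CH:3]>>C[N:8]1[CH2:4][C:6](c2ccccc2F)=[CH:3][N:7]1C(=O)C(F)(F)F`.

We start with the bonds. C4-C6 forms and N7-C3 forms, and these two new bonds join the two molecules. C4-N8 drops to a single bond, and C6-C3 goes from a triple bond to a double bond. On the left, N8 carries the methyl group and a formal plus charge, C4 is the methylene end on N8, and N7 carries a formal minus charge and the trifluoroacetyl group. In the partner, C6 bears the fluorophenyl ring and C3 bears a hydrogen. On the right we read a five-membered ring of N8, C4, C6, C3 and N7, with a double bond between C6 and C3.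

The step drawn here, read from left to right, is a 1,3-dipolar cycloaddition of an azomethine imine to an alkyne.

The saddle point and the minima on both sides are optimised at B3LYP-D3(BJ)/def2-SVP, and every other level here is a single point on those geometries. That leaves us some questions to write up. What does the dispersion term do to this barrier? What does the change of basis set do to it? How high is the barrier at each level, and what is the reaction energy at each?

Here the level is B3LYP-D3(BJ)/def2-SVP in the gas phase, energies are told in electronic energy and a barrier is measured from the separated molecules, save where something else is named.

Take the dispersion term first: at B3LYP-D3(BJ)/def2-SVP, in electronic energy, the D3(BJ) dispersion term lowers the barrier, counted from the separated molecules, by 8.7 kcal/mol. Now the basis set: in electronic energy in the gas phase, the change from B3LYP-D3(BJ)/def2-SVP to B3LYP-D3(BJ)/def2-TZVP//B3LYP-D3(BJ)/def2-SVP raises the barrier, counted from the separated molecules, by 5.1 kcal/mol.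

With both shifts on the board, we turn to the barriers themselves. On the geometries optimised at B3LYP-D3(BJ)/def2-SVP, the saddle point's and those of the minima on both sides, the barrier in electronic energy above the separated molecules in the gas phase comes to 5.1 kcal/mol at B3LYP-D3(BJ)/def2-SVP, 13.8 kcal/mol at B3LYP/def2-SVP and 10.2 kcal/mol at B3LYP-D3(BJ)/def2-TZVP.

The two ends of the step get the same treatment, in the same order of levels. We write down a reaction energy of -63.6 kcal/mol at B3LYP-D3(BJ)/def2-SVP in the gas phase, in electronic energy, between the separate, relaxed molecules of the two sides. The next entry on the board is a reaction energy of -55.4 kcal/mol at B3LYP/def2-SVP//B3LYP-D3(BJ)/def2-SVP in the gas phase, in electronic energy, between the separate, relaxed molecules of the two sides. The last entry is a reaction energy of -54.5 kcal/mol at B3LYP-D3(BJ)/def2-TZVP//B3LYP-D3(BJ)/def2-SVP in the gas phase, in electronic energy, between the separate, relaxed molecules of the two sides.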